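`C[C:3]([CH:6]=[CH2:7])=[CH2:8].O=C1OC[CH:4]=[CH:9]1`

I start with the bonds. C7-C9 forms. C8-C4 forms. That joins the two ends of the diene `[CH2:7]=[CH:6][C:3](=[CH2:8])C` to the ring alkene of `O=C1[CH:9]=[CH:4]CO1`. Inside the diene, C7-C6 drops to a single bond and C3-C8 drops to a single bond. C6-C3 rises to a double bond. C9-C4 drops to a single bond. The product is `CC1=CC[C@H]2C(=O)OC[C@H]2C1`. At the saddle point the reacting atoms form a ring of six atoms, and the approach is exo.

Now the question. How high is the barrier of this one saddle point? And which number do I mean when I say that? I fix a convention before anything else: barriers are counted from the separated molecules; unless something else is named they are given in electronic energy, in the gas phase, at ωB97M-V/def2-TZVP//B3LYP-D3(BJ)/def2-SVP.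

With that fixed, the calculation gives a barrier in electronic energy above the separated molecules at ωB97M-V/def2-TZVP//B3LYP-D3(BJ)/def2-SVP in the gas phase that comes to 21.3 kcal/mol.

Next I walk through the kinds of energy, one at a time. What does zero-point energy do? Here going from electronic energy to electronic energy with zero-point energy at B3LYP-D3(BJ)/def2-SVP in the gas phase raises the barrier, counted from the separated molecules, by 1.5 kcal/mol. I move on to enthalpy, where I find a barrier in enthalpy above the separated molecules at ωB97M-V/def2-TZVP//B3LYP-D3(BJ)/def2-SVP in the gas phase that comes to 22.3 kcal/mol. Then free energy. The harmonic treatment yields a barrier in free energy (harmonic, 1 atm) above the separated molecules at ωB97M-V/def2-TZVP//B3LYP-D3(BJ)/def2-SVP in the gas phase that comes to 35.0 kcal/mol.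

What about the soft vibrations? In the treatment after Grimme, the entropy of each vibration is placed between that of a harmonic oscillator and that of a free rotor, closer to the rotor the softer the vibration is, while zero-point energy and enthalpy stay harmonic. For this step it leads to a barrier in free energy (low modes after Grimme, 1 atm) above the separated molecules at ωB97M-V/def2-TZVP//B3LYP-D3(BJ)/def2-SVP in the gas phase that comes to 35.9 kcal/mol. The standard state is the remaining choice. Changing it, I get a barrier in free energy (low modes after Grimme, 1 M) above the separated molecules at ωB97M-V/def2-TZVP//B3LYP-D3(BJ)/def2-SVP in the gas phase that comes to 34.0 kcal/mol.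

Now I hold the geometries and change the level. How do the numbers spread? Side by side: keeping the structures of the saddle point and of the minima on both sides as B3LYP-D3(BJ)/def2-SVP gave them, the barrier in electronic energy above the separated molecules in the gas phase is 14.7 kcal/mol at B3LYP-D3(BJ)/def2-SVP, 17.1 kcal/mol at M06-2X/6-31G(d), 20.7 kcal/mol at M06-2X/def2-TZVP, 22.2 kcal/mol at ωB97X-D/def2-TZVP and 21.3 kcal/mol at ωB97M-V/def2-TZVP. I also want the shifts against the level of the geometry itself. For one functional with its smaller basis, in electronic energy in the gas phase, the change from B3LYP-D3(BJ)/def2-SVP to M06-2X/6-31G(d)//B3LYP-D3(BJ)/def2-SVP raises the barrier, counted from the separated molecules, by 2.5 kcal/mol. With the other basis, in electronic energy in the gas phase, the change from B3LYP-D3(BJ)/def2-SVP to M06-2X/def2-TZVP//B3LYP-D3(BJ)/def2-SVP raises the barrier, counted from the separated molecules, by 6.0 kcal/mol. And for the remaining case, in electronic energy in the gas phase, the change from B3LYP-D3(BJ)/def2-SVP to ωB97X-D/def2-TZVP//B3LYP-D3(BJ)/def2-SVP raises the barrier, counted from the separated molecules, by 7.5 kcal/mol.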